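Let me look at what is drawn. The reactant is `CC(=O)c1ccc([C@H:2]([CH:3]=[CH2:9])[O:1][C:5]#[N:8])cc1`. C2 is the carbon to watch. It bears one hydrogen, O1, C3 and a benzene ring with an acetyl group para to it. O1 carries the cyano group, C5 bonded to N8. C3 and C9 make up the vinyl group, and C9 is a methylene end. I walk along the atoms: N8, C5, O1, C2, C3, C9. That is six atoms. At the transition state they form a ring of six atoms.

Now the change itself: `CC(=O)c1ccc([C@H:2]([CH:3]=[CH2:9])[O:1][C:5]#[N:8])cc1>>CC(=O)c1ccc(/[CH:2]=[CH:3]/[CH2:9][N:8]=[C:5]=[O:1])cc1`. N8-C9 forms. O1-C2 breaks. C5-O1 rises to a double bond. C2-C3 rises to a double bond. C3-C9 drops to a single bond. C5-N8 drops to a double bond.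

Here is the fork. The same bonds form and break on both paths. The paths differ in the geometry of the new double bond. One gives the E-alkene `CC(=O)c1ccc(/C=C/CN=C=O)cc1`. The other gives the Z-alkene `CC(=O)c1ccc(/C=C\CN=C=O)cc1`. I name them the E-alkene path and the Z-alkene path.

What would the structures alone suggest? The forecaster reasoned that the aryl ring on C2 would sit close to the hydrogen on C9 and to the migrating fragment on the way to the Z-alkene. The forecaster thought that this closeness would cost energy and would weaken conjugation with the developing double bond. It reasoned that the ring would point away on the way to the E-alkene, and that it would stay conjugated with that double bond. The forecaster expected that the E-alkene path would have the lower barrier, and that the two barriers would lie a clear gap apart.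

The setting, unless another is named: electronic energy, ωB97M-V/def2-TZVP//B3LYP-D3(BJ)/def2-SVP, the gas phase, with a barrier measured from the reactant at its lowest located minimum. The blind forecast that the E-alkene path would have the lower barrier holds: the barrier in electronic energy above the reactant at its lowest located minimum at ωB97M-V/def2-TZVP//B3LYP-D3(BJ)/def2-SVP in the gas phase on the Z-alkene path, 18.1 kcal/mol, is higher than that on the E-alkene path, 15.2 kcal/mol. On the size of the gap, the blind forecast of 3.5 kcal/mol for the gap by which the E-alkene path would lie below the other, both barriers taken in electronic energy above the reactant at its lowest located minimum at ωB97M-V/def2-TZVP//B3LYP-D3(BJ)/def2-SVP in the gas phase, came out 0.6 kcal/mol too large, which counts as a hit.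

In the calculation, the E-alkene path is favoured over the Z-alkene path, of the paths computed, and the barrier in electronic energy above the reactant at its lowest located minimum at ωB97M-V/def2-TZVP//B3LYP-D3(BJ)/def2-SVP in the gas phase of the E-alkene path lies 2.9 kcal/mol below that of the Z-alkene path.

Now the products. The reaction energy in electronic energy between the reactant and the product, each at its lowest located minimum at ωB97M-V/def2-TZVP//B3LYP-D3(BJ)/def2-SVP in the gas phase on the Z-alkene path, -27.6 kcal/mol, is higher than that on the E-alkene path, -29.1 kcal/mol.

One further pair of barriers belongs here. The barrier in electronic energy above the reactant at its lowest located minimum at B3LYP-D3(BJ)/def2-SVP in the gas phase on the Z-alkene path, 12.3 kcal/mol, is higher than that on the E-alkene path, 9.7 kcal/mol.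

I go to the transition states. The forming bond is my start. N8-C9 at the Z-alkene transition state, 2.57 Å, is shorter than that bond at the E-alkene transition state, 2.67 Å. Then the breaking bond. O1-C2 at the E-alkene transition state, 1.99 Å, is shorter than that bond at the Z-alkene transition state, 2.04 Å.

By bond order is meant the Wiberg bond order in the IAO basis, at B3LYP-D3(BJ)/def2-SVP. How far has each bond come at these saddle points? At the E-alkene transition state, N8-C9 is less advanced than O1-C2. At the Z-alkene transition state, O1-C2 is further along than N8-C9. Side by side, the two paths are about the same in the share of its change in bond order that N8-C9 has made and the share of its change in bond order that O1-C2 has made, all at the transition state. Where on the path do the two saddle points stand? The transition state is early in both paths.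

One question remains. Does the N8-C9 distance at the transition state go along with the barrier here?

In this pair the lower barrier in electronic energy above the reactant at its lowest located minimum at ωB97M-V/def2-TZVP//B3LYP-D3(BJ)/def2-SVP in the gas phase goes with the longer N8-C9 distance at the transition state.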